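Which bonds have to be made and broken in the step `C[C:8]#[N+:2][N-:6][C:4](C(F)(F)F)=[CH2:5]>>C[C:8]1=[N:2][N:6]=[C:4](C(F)(F)F)[CH2:5]1`, and how do I read them off the structures?

The step drawn here, read from left to right, is a 1,5-electrocyclisation of an N-vinyl nitrile imine.

The one bond that has to be made is C8-C5, and it joins the two ends of the five-atom chain C8, N2, N6, C4, C5. Nothing has to break outright, and the other changes you can read off the drawing are changes of order. C8-N2 drops from a triple to a double bond. C4-C5 drops to a single bond. N6-C4 rises to a double bond. N6-N2 is drawn as a single bond on both sides of the arrow.

Now walk along the reactant. C8 carries a methyl group and is joined by the triple bond to N2. N2 bears a formal positive charge, and its neighbour N6 bears a formal negative charge, which leaves the molecule neutral as a whole. These three atoms make up the nitrile imine part. N6 is bonded to C4, and C4 carries the trifluoromethyl group and a double bond to C5. C5 is a methylene end with two hydrogens. C4 and C5 are the vinyl group on N6. The methyl group and the trifluoromethyl group stand outside the chain, and the bonds that tie them to C8 and C4 are drawn single on both sides.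

The product is a neutral five-membered ring with the two formal charges gone. Its methylene C5 now stands between C8 and C4, each of which keeps its group and has a double bond to a ring nitrogen, and the two nitrogens stand side by side.

B3LYP-D3(BJ)/def2-SVP for energies, geometries and harmonic frequencies alike, an ideal gas at 298.15 K and 1 atm; in this class one molecule passes through the saddle point, and barriers count from the reactant at its lowest located minimum.

The Gibbs free energy of activation is the electronic barrier plus the changes in zero-point energy and thermal enthalpy, plus the entropy term, which is minus the temperature times the change in entropy.

The barrier goes from 20.1 kcal/mol in electronic energy to 20.9 kcal/mol in free energy: by +0.8 kcal/mol.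

By itself the entropy term is +2.2 kcal/mol: on one molecule's way to the saddle point, translation and nearly all rotation stay as they were.

In the 99 reactions counted for this class the median correction is +0.7 kcal/mol, four in five from -0.1 kcal/mol to +1.2 kcal/mol; here it lies inside that range.

Adding 0.7 kcal/mol to the electronic barrier of each of these reactions gave the one in free energy to within 0.8 kcal/mol in at least four cases in five: the margin to keep.

20.1 kcal/mol plus 0.7 kcal/mol makes 20.8 kcal/mol; computed: 20.9 kcal/mol; the gap, 0.1 kcal/mol, lies inside the margin.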